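Start with what sits where. In `C=C[C:6]#[N+:1][O-:8]` a vinyl group sits on C6, and N1 links C6 to O8, which carries the negative formal charge. In `[CH:3]#[C:2]OC` a methoxy group sits on C2, while C3 is the open end of the triple bond and keeps its hydrogen. The reaction as drawn is `C=C[C:6]#[N+:1][O-:8].CO[C:2]#[CH:3]>>C=C[c:6]1[n:1][o:8][cH:3][c:2]1OC`. As drawn, from left to right, this step is a 1,3-dipolar cycloaddition of a nitrile oxide to an alkyne. C6-C2 forms and O8-C3 forms, closing a ring of five atoms.

The forecaster reasoned that the vinyl group would steady the dipole and raise the barrier slightly. The forecaster judged the methoxy alkyne to be electron-rich, with C3 as its nucleophilic end. It reasoned that O8 meeting C3 would pair two nucleophilic partners, and that the methoxy group would add a small mismatch. The forecaster expected a barrier a bit above a plain alkyne case. For the overall energy, the forecaster reasoned that two pi bonds would give way to two sigma bonds, and that an aromatic ring would form. The forecaster expected a strong driving force from that ring.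

Now for the calculation. What follows is electronic energy at ωB97M-V/def2-TZVP on geometries from B3LYP-D3(BJ)/def2-SVP in the gas phase, with each barrier counted from the separated molecules, wherever nothing else is named. The step has a 16.0 kcal/mol barrier above the separated molecules, in electronic energy at ωB97M-V/def2-TZVP//B3LYP-D3(BJ)/def2-SVP in the gas phase. The blind forecast of 14.0 kcal/mol for the barrier in electronic energy above the separated molecules at ωB97M-V/def2-TZVP//B3LYP-D3(BJ)/def2-SVP in the gas phase lies 2.0 kcal/mol under the calculated value and counts as a hit.

That is the bare figure, and a working chemist will want the others beside it. Zero-point energy comes next, giving a 16.7 kcal/mol barrier above the separated molecules, in electronic energy with zero-point energy at ωB97M-V/def2-TZVP//B3LYP-D3(BJ)/def2-SVP in the gas phase. The enthalpy of activation is the difference in enthalpy between the saddle point and the separated molecules, the heat needed to reach the top at constant pressure. For this step the calculation reports a 16.2 kcal/mol barrier above the separated molecules, in enthalpy at ωB97M-V/def2-TZVP//B3LYP-D3(BJ)/def2-SVP in the gas phase. The move to free energy brings a 28.5 kcal/mol barrier above the separated molecules, in free energy (harmonic, 1 atm) at ωB97M-V/def2-TZVP//B3LYP-D3(BJ)/def2-SVP in the gas phase. Treating the low modes differently gives a 29.0 kcal/mol barrier above the separated molecules, in free energy (low modes after Grimme, 1 atm) at ωB97M-V/def2-TZVP//B3LYP-D3(BJ)/def2-SVP in the gas phase. The standard state is the remaining choice, and with the harmonic modes it gives a 26.6 kcal/mol barrier above the separated molecules, in free energy (harmonic, 1 M) at ωB97M-V/def2-TZVP//B3LYP-D3(BJ)/def2-SVP in the gas phase. With the Grimme treatment the same choice gives a 27.1 kcal/mol barrier above the separated molecules, in free energy (low modes after Grimme, 1 M) at ωB97M-V/def2-TZVP//B3LYP-D3(BJ)/def2-SVP in the gas phase.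

Now the far end of the step. The path closes with a -82.9 kcal/mol reaction energy between the minima at the two ends of the path, in electronic energy at ωB97M-V/def2-TZVP//B3LYP-D3(BJ)/def2-SVP in the gas phase. The geometry method gives a -78.3 kcal/mol reaction energy between the minima at the two ends of the path, in electronic energy at B3LYP-D3(BJ)/def2-SVP in the gas phase. The step also has a -87.7 kcal/mol reaction energy between the separate, relaxed molecules of the two sides, in electronic energy at ωB97M-V/def2-TZVP//B3LYP-D3(BJ)/def2-SVP in the gas phase. The blind forecast of -62.0 kcal/mol for the reaction energy in electronic energy between the separate, relaxed molecules of the two sides at ωB97M-V/def2-TZVP//B3LYP-D3(BJ)/def2-SVP in the gas phase lies 25.7 kcal/mol over the calculated value.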